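In `C1COC([C@H:5]2[CH:3]=[CH:7][O:9]2)O1>>C1COC(/[CH:5]=[CH:3]/[CH:7]=[O:9])O1`, O9-C5 has to be broken, and O9-C7, C3-C5 and C7-C3 change in bond order. As drawn, from left to right, this step is a four-electron ring opening of a 2H-oxete. The reactant holds two rings. The four-membered ring is built from C5, C3, C7 and O9: O9 is singly bonded to C5 and to C7, C5 is singly bonded to C3, and C3 and C7 share the double bond of the ring. C5 is the one saturated carbon of this ring and the one stereocentre of the molecule. It bears a hydrogen and the acetal carbon of a five-membered dioxolane ring, and that acetal carbon carries two ring oxygens and a hydrogen of its own. C3 and C7 each bear one hydrogen, and O9 bears nothing beyond its two ring bonds. The dioxolane ring lies outside the labelled atoms, and none of its bonds stands among those that change. O9-C5 breaks, and this is the one bond of the four that is cut. O9-C7 rises to a double bond, C3-C5 rises to a double bond, and C7-C3 drops to a single bond. The product is an open chain with a new aldehyde group and a new trans double bond: O9 is now a carbonyl oxygen, C7 bears a hydrogen as the aldehyde carbon, C3 bears a hydrogen, and C5 bears a hydrogen and the dioxolane ring and is a stereocentre no longer. Reactant and product are isomers. Gas phase, electronic energies, barriers from the reactant at its lowest located minimum; the geometries come from B3LYP-D3(BJ)/def2-SVP. At M06-2X/def2-TZVP this step's barrier is 30.6 kcal/mol, at ωB97M-V/def2-TZVP 27.6 kcal/mol: a move by -3.0 kcal/mol. In its class, 206 steps computed alike, the same change comes to -2.7 kcal/mol in the median and to between -3.1 kcal/mol and -2.3 kcal/mol in eight of ten: this step lies inside that span. For a next step of this class computed alike: add the class's median to the barrier at M06-2X/def2-TZVP and allow for 0.4 kcal/mol: so near the sum came to the barrier at ωB97M-V/def2-TZVP in eight of ten or more of these steps. On this step itself 30.6 kcal/mol with the median added gives 27.9 kcal/mol, 0.3 kcal/mol from the 27.6 kcal/mol at ωB97M-V/def2-TZVP: within that allowance.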